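`C[C:10](=[O:4])[C:2](c1ncco1)=[C:6]=[O:5].[CH2:9]=[O:1]>>C[C:10]1=[C:2](c2ncco2)[C:6](=[O:5])[O:1][CH2:9][O:4]1`

`C[C:10](=[O:4])[C:2](c1cccnc1)=[C:6]=[O:5].[CH2:9]=[O:1]>>C[C:10]1=[C:2](c2cccnc2)[C:6](=[O:5])[O:1][CH2:9][O:4]1`

The two reactions shown share their class: either one, taken from left to right as drawn, is a [4+2] cycloaddition of an alpha-oxoketene with a carbonyl compound to a 1,3-dioxin-4-one.

Both reactions have formaldehyde on the left-hand side, with its carbon C9 and its oxygen O1. Beside it stands an alpha-oxoketene in which C2 carries two reacting carbons: the acetyl carbon C10, bearing O4, and the ketene carbon C6, bearing O5. The right-hand side is one molecule with a six-membered ring. That ring runs through O1, C9, O4, C10, C2 and C6, and O5 stands on C6 outside it. Two bonds are new: O4-C9 and C6-O1 form. Three double bonds of the left-hand side are gone: C9-O1, O4-C10 and C2-C6 each drop to a single bond. C10-C2 rises to a double bond. The one group changed is the heteroaromatic ring on C2: an oxazol-2-yl group in the oxazol-2-yl member and a 3-pyridyl group in the 3-pyridyl member. On both sides of each reaction this group stands directly on C2, an atom whose bonds change. On the right-hand side it is a substituent of the new ring, next to C6 and C10. From O1, C9 and O4 it stands further off.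

Lower means further towards the negative; at 1.0 kcal/mol or less apart, two reaction energies are too close to call; both reaction energies are defined alike: the difference between the separate, relaxed molecules of the two sides, with the left-hand side subtracted; the four reaction energies are electronic energies, computed for the gas phase; at neither level is a structure relaxed again: reactants and products stand as optimised at B3LYP-D3(BJ)/def2-SVP.

At B3LYP/def2-SVP, -32.6 kcal/mol is computed as the reaction energy of the oxazol-2-yl member, -33.7 kcal/mol as that of the 3-pyridyl member; the difference comes to 1.1 kcal/mol, and the lower value belongs to the 3-pyridyl member.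

Taken at B3LYP-D3(BJ)/def2-SVP, the reaction energy is -36.9 kcal/mol in the oxazol-2-yl member's case and -38.4 kcal/mol in the 3-pyridyl member's; the difference comes to 1.5 kcal/mol, and the lower value belongs to the 3-pyridyl member.

The difference, the 3-pyridyl member's reaction energy less the oxazol-2-yl member's, is itself a reaction energy: that of a formal exchange, the 3-pyridyl member's reaction run forwards and the oxazol-2-yl member's run backwards.

The step from B3LYP/def2-SVP to B3LYP-D3(BJ)/def2-SVP changes the reaction energy of the oxazol-2-yl member by -4.3 kcal/mol and that of the 3-pyridyl member by -4.7 kcal/mol; the difference between the two changes by 0.4 kcal/mol, from -1.1 kcal/mol to -1.5 kcal/mol.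

For 828 counted pairs from 470 reactions of the class, the median sizes are 5.6 kcal/mol for the shift of a reaction energy and 0.5 kcal/mol for the change of a difference; in eight pairs out of ten the change stays at 1.1 kcal/mol or less; a lower member is named at B3LYP/def2-SVP in 572 pairs; at B3LYP-D3(BJ)/def2-SVP that member stays lower in 503, gives way in 1, and the call is too close in 68; this pair was itself counted for the class.

If a further pair from the class is to be judged, no correction is applied: the difference at B3LYP/def2-SVP is taken over at B3LYP-D3(BJ)/def2-SVP, and eight times out of ten that misses by 1.1 kcal/mol or less; the ranking is kept in 503 of 572 ranked pairs; for a single reaction energy the median shift is 5.6 kcal/mol: at least twice a difference's 0.5 kcal/mol; agreement between the two settings is counted; the accuracy of either level is a separate matter.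

This pair: a change of 0.4 kcal/mol in the difference, within the 1.1 kcal/mol that covers eight pairs in ten; the ranking is the same both times: the 3-pyridyl member lies lower at B3LYP/def2-SVP and at B3LYP-D3(BJ)/def2-SVP.

How often such an estimate holds was counted on some computed cases of the class; for further cases it may hold less often.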